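`N#CC[C:4](CC#N)=[O+:9][O-:6]`

Two cyanomethyl groups sit on C4, each joined to it through a methylene carbon that bears a cyano group: `N#CC[C:4](CC#N)=[O+:9][O-:6]>>N#CC[C:4]1(CC#N)[O:9][O:6]1`. As drawn, from left to right, this step is a closure of a carbonyl oxide to a dioxirane. C4 is joined to O9 by a double bond. A formal positive charge stands on O9 and a formal negative charge on the terminal O6. In the reactant, C4 and O6 share no bond and are linked through O9 alone. The new bond C4-O6 forms between them, and C4-O9 drops to a single bond. The product holds a three-membered ring of one carbon and two oxygens, with no formal charge on either oxygen, and C4 now bears two ring oxygens beside its two cyanomethyl groups. One level throughout, B3LYP-D3(BJ)/def2-SVP, gas phase, geometries and harmonic frequencies included; in this class one molecule passes through the saddle point; each barrier is taken from the reactant at its lowest located minimum. Vibrations keep half a quantum each even at absolute zero: the zero-point energy; its change on the way to the saddle point goes into the barrier. In electronic energy the barrier is 24.8 kcal/mol, with zero-point energy 23.6 kcal/mol: this step's correction comes to -1.2 kcal/mol. A median correction of -0.9 kcal/mol comes from 32 counted steps of the class; the range -1.4 kcal/mol to -0.7 kcal/mol covers four of five; the step told here lies inside that range. An estimate for a further step of the class: its electronic barrier with 0.9 kcal/mol taken off, give or take 0.5 kcal/mol; at least four counted steps in five bear that out. 24.8 kcal/mol less 0.9 kcal/mol leaves 23.9 kcal/mol; computed: 23.6 kcal/mol; the gap, 0.3 kcal/mol, lies inside the margin.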